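`O=[C:3]([N:6]=[N+:4]=[N-:1])[C:8]1(c2ccccc2)CC1>>[N:1]#[N:4].O=[C:3]=[N:6][C:8]1(c2ccccc2)CC1`

`COC[C:8]1([C:3](=O)[N:6]=[N+:4]=[N-:1])CC1>>COC[C:8]1([N:6]=[C:3]=O)CC1.[N:4]#[N:1]`

Each of the two reactions drawn here, read from left to right, is a Curtius rearrangement.

A single group separates the two reactants: the phenyl member has a phenyl ring on C8, and the methoxymethyl member has a methoxymethyl group there, joined to C8 through its methylene carbon. Each reactant is an acyl azide, in which the carbonyl carbon C3 bears the azide chain through N6, and that chain runs on to N4 and ends at N1. Each reactant also contains a three-membered carbon ring. C8 is a member of that ring and is bonded to C3.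

The bond changes are the same in both reactions. The C8-N6 bond forms, the C8-C3 bond breaks and the N6-N4 bond breaks. C3-N6 rises to a double bond and N4-N1 to a triple bond. The varied group therefore sits directly on a reacting atom, C8, which exchanges its bond to C3 for a bond to N6, and the group stays attached to C8 in the product. Each reaction gives dinitrogen, made up of N4 and N1, and an isocyanate, in which N6 links C8 to C3 and C3 keeps its oxygen.

Two barriers that lie 1.0 kcal/mol or less apart count as too close to call; either member's barrier starts from the reactant at its lowest located minimum; no structure is optimised anew for either level: the geometries are those of B3LYP-D3(BJ)/def2-SVP; every barrier below is an electronic energy in the gas phase.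

For the phenyl member the barrier at B3LYP-D3(BJ)/def2-SVP is 38.3 kcal/mol, for the methoxymethyl member it is 41.2 kcal/mol; the phenyl member's is the lower by 2.9 kcal/mol.

At ωB97M-V/def2-TZVP, the phenyl member has a barrier of 30.6 kcal/mol and the methoxymethyl member one of 32.3 kcal/mol: the phenyl member has the lower barrier, by 1.7 kcal/mol.

Going from B3LYP-D3(BJ)/def2-SVP to ωB97M-V/def2-TZVP, the barrier of the phenyl member moves by -7.7 kcal/mol, that of the methoxymethyl member by -8.9 kcal/mol; the methoxymethyl member's barrier less the phenyl member's makes a gap of +2.9 kcal/mol before the change and of +1.7 kcal/mol after, a move of 1.2 kcal/mol.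

For the 238 pairs counted in this class, which 183 reactions make up, by size, the median move is 8.3 kcal/mol for a barrier and 0.2 kcal/mol for a gap, and eight gaps of ten move by 0.9 kcal/mol or less; of the 100 pairs whose gap is called at B3LYP-D3(BJ)/def2-SVP, the order at ωB97M-V/def2-TZVP is the same in 73, the reverse in none and too close to call in 27; this pair is among those counted.

When a further pair of the class is taken up, carry the gap over from B3LYP-D3(BJ)/def2-SVP to ωB97M-V/def2-TZVP unchanged and allow 0.9 kcal/mol, which covers eight cases of ten; the barriers themselves move at least twice as far: 8.3 kcal/mol in the median against 0.2 kcal/mol; none of these numbers says how accurate either level is.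

With 1.2 kcal/mol, the move of this pair's gap lies beyond the allowance of 0.9 kcal/mol; the pair's order holds: the phenyl member has the lower barrier at B3LYP-D3(BJ)/def2-SVP and at ωB97M-V/def2-TZVP.

How often such an estimate holds was counted on some computed cases of the class; for further cases it may hold less often.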